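`C[N:5]=[N+:9]=[N-:1].CC(=O)N(C)C[C:8]#[CH:4]`

The ring of atoms in which the bonds change runs through N5, N9 and N1 of the azide and through C4 and C8 of the alkyne, in the reaction `C[N:5]=[N+:9]=[N-:1].CC(=O)N(C)C[C:8]#[CH:4]>>CC(=O)N(C)C[c:8]1[n:1][n:9][n:5](C)[cH:4]1`. N5 carries the methyl group, N1 is the terminal nitrogen with the negative formal charge, and N9, between them, carries the positive formal charge. C4 is the alkyne carbon that bears hydrogen. C8 is the alkyne carbon that bears the methylene group, and this methylene group leads to the nitrogen of the amide. Two bonds form, N5-C4 and N1-C8. The drawn product has a five-membered ring of C8, N1, N9, N5 and C4, with the methyl group on N5 and the amide side chain on C8. At the saddle point, the reacting atoms form a ring of five atoms. The step drawn here, read from left to right, is a 1,3-dipolar cycloaddition of an azide to an alkyne.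

The saddle point and the minima on both sides were optimised at B3LYP-D3(BJ)/def2-SVP, and each other level here is a single point on those geometries. How high does the saddle point lie above the separated molecules, and how far does that number differ from level to level? The level is B3LYP-D3(BJ)/def2-SVP in the gas phase, the energies are given in electronic energy and a barrier is counted from the separated molecules, unless something else is named. The single points come in two steps, M06-2X/6-31G(d) and then PBE0-D3(BJ)/def2-SVP. For the saddle point of this cycloaddition, going from B3LYP-D3(BJ)/def2-SVP to M06-2X/6-31G(d)//B3LYP-D3(BJ)/def2-SVP, in electronic energy in the gas phase, raises the barrier, counted from the separated molecules, by 3.9 kcal/mol. At the second of these single points, going from B3LYP-D3(BJ)/def2-SVP to PBE0-D3(BJ)/def2-SVP//B3LYP-D3(BJ)/def2-SVP, in electronic energy in the gas phase, moves the barrier, counted from the separated molecules, by 0.4 kcal/mol: the two values count as about the same. The barriers themselves come next, beginning with the geometry's own level: keeping the structures of the saddle point and of the minima on both sides as B3LYP-D3(BJ)/def2-SVP gave them, the barrier in electronic energy above the separated molecules in the gas phase is 12.4 kcal/mol at B3LYP-D3(BJ)/def2-SVP, 16.3 kcal/mol at M06-2X/6-31G(d) and 12.0 kcal/mol at PBE0-D3(BJ)/def2-SVP.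

How much energy lies between the two sides of the step, the azide and the alkyne on one side and the ring product on the other? The geometry's own level places there a reaction energy that comes to -79.4 kcal/mol between the separate, relaxed molecules of the two sides, in electronic energy at B3LYP-D3(BJ)/def2-SVP in the gas phase. The single point on the same minima at the next level gives a reaction energy that comes to -84.8 kcal/mol between the separate, relaxed molecules of the two sides, in electronic energy at M06-2X/6-31G(d)//B3LYP-D3(BJ)/def2-SVP in the gas phase. The remaining level comes to a reaction energy that comes to -88.8 kcal/mol between the separate, relaxed molecules of the two sides, in electronic energy at PBE0-D3(BJ)/def2-SVP//B3LYP-D3(BJ)/def2-SVP in the gas phase. Outside that comparison, ωB97M-V/def2-TZVP, which benchmarks usually find more accurate, gives this step a barrier of 17.9 kcal/mol and a reaction energy of -79.4 kcal/mol on the same geometries.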